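In the reactant, `c1cncc([C:5]2=[CH:7][CH2:9]C[CH2:8]2)c1`, a pyridine ring sits on C5, one of the five atoms of a carbocyclic ring. C5 carries the only double bond of that five-membered ring, the one to C7. Two further ring atoms deserve attention. C8 is bonded directly to C5 and bears H8; C9 is bonded to C7 and bears H9. Both are methylene carbons, and a third methylene carbon, unlabelled, links them, so C8 and C9 stand on either side of it. The pyridine ring is therefore attached to the carbon flanked by the reacting methylene carbon C8 and the alkene carbon C7.

The reaction as drawn is `c1cncc([C:5]2=[CH:7][CH2:9]C[CH2:8]2)c1>>c1cncc([C:5]2=[CH:8]C[CH:9]=[CH:7]2)c1.[H][H]`. As drawn, from left to right, this step is a loss of dihydrogen from a five-membered ring (a 1,4-elimination across the ring).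

Read from left to right, the drawing asks for a set of bond changes. One bond forms, H8-H9, and two break, H8-C8 and C9-H9. H8 and H9 start on different carbons, and the drawn product `[H][H]` holds them in one molecule. In the ring, C8-C5 rises to a double bond, C7-C9 rises to a double bond, and C5-C7 drops to a single bond. The ring of `[CH:9]1=[CH:7][C:5](c2cccnc2)=[CH:8]C1` is still five-membered, with two double bonds linked through C5-C7 and the pyridine ring on C5. The unlabelled methylene carbon keeps both of its ring bonds, and none of the bonds of the pyridine ring stands among those that change.

The drawing leaves the path itself open. How high is the climb from the reactant? Where along the path does the transition state lie? Do H8-C8 and C9-H9 change together or one after the other? And does the path run through a single stage or through several?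

Unless something else is named, an energy here is an electronic energy at B3LYP-D3(BJ)/def2-SVP in the gas phase, and a barrier is counted from the minimum at the reactant end of the path. The bond orders are of Wiberg's kind, in the IAO basis.

The path is followed from the reactant end toward the product end. The atoms to keep in view are H8 and H9: their distance from each other, and the distance of each from the carbon that bears it. 25% into the stretch of the path in which the bonds change, the electronic energy at B3LYP-D3(BJ)/def2-SVP in the gas phase stands at 53.6 kcal/mol above the minimum at the reactant end of the path; H8-H9 is 1.22 Å long (bond order 0.21), H8-C8 is 1.39 Å long (0.67), C9-H9 is 1.42 Å long (0.66).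

Next in view is the saddle point between the two minima. The transition state lies at 41% of the stretch of the path in which the bonds change. Judged by how far the bond changes have come, the transition state is central.

How high does this saddle point stand? The climb to it is a barrier in electronic energy above the minimum at the reactant end of the path at B3LYP-D3(BJ)/def2-SVP in the gas phase that comes to 61.2 kcal/mol. Beside it stands a barrier in electronic energy above the minimum at the reactant end of the path at ωB97M-V/def2-TZVP//B3LYP-D3(BJ)/def2-SVP in the gas phase that comes to 64.6 kcal/mol.

The two bonds that break, H8-C8 and C9-H9, come next. Along the path C9-H9 and H8-C8 change together. At the transition state, C9-H9 and H8-C8 are about equally far along. C9-H9 is half changed at 36% of the stretch of the path in which the bonds change, and H8-C8 is half changed at 37% of that stretch.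

And the path as a whole? The path has a single stage.

Beyond the saddle point, the same three distances are the ones to read once more, with the pair H8 and H9 as the centre of attention. 75% into the stretch of the path in which the bonds change, the electronic energy at B3LYP-D3(BJ)/def2-SVP in the gas phase stands at 51.4 kcal/mol above the minimum at the reactant end of the path; H8-H9 is 0.78 Å long (bond order 0.85), H8-C8 is 1.92 Å long (0.10), C9-H9 is 1.95 Å long (0.09). The point at 75% of that stretch is not the path's end: its energy stands 19.3 kcal/mol above the minimum at the product end of the path. The step carries a reaction energy in electronic energy between the minima at the two ends of the path at B3LYP-D3(BJ)/def2-SVP in the gas phase that comes to 32.1 kcal/mol.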